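`c1ccc([C@H:4]([F:1])[CH2:7][SiH3:3])nc1>>[F:1][SiH3:3].c1ccc([CH:4]=[CH2:7])nc1`

`CC(C)(C)[C@@H:4]([F:1])[CH2:7][SiH3:3]>>CC(C)(C)[CH:4]=[CH2:7].[F:1][SiH3:3]`

Taken from left to right as drawn, the one reaction is a four-centre beta-elimination of a 2-substituted ethylsilane and so is the other.

A single group separates the two structures: the substituent on C4 is a 2-pyridyl ring in the 2-pyridyl member and a tert-butyl group in the tert-butyl member. In each member the left-hand side is one molecule, a two-carbon chain in which C4 carries F1 and the varied group, and the neighbouring methylene carbon C7 carries a silyl group through Si3. The right-hand side is two molecules: fluorosilane, with F1 on Si3, and an alkene built on C4 and C7. For both members Si3-F1 is a new bond and C7-C4 rises to a double bond. Si3-C7 is lost, and C4-F1 is lost. On the left-hand side the varied group stands on C4, itself an atom whose bonds change. On the right-hand side it stands on C4 again, at one end of the double bond, and C7 is the methylene end. The 2-pyridyl ring is attached through the carbon next to its nitrogen, the tert-butyl group through its central carbon.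

Reactants and products keep the structures optimised at B3LYP-D3(BJ)/def2-SVP, where their harmonic frequencies are computed as well; lower means further towards the negative; at 1.0 kcal/mol or less apart, two reaction energies are too close to call; one definition serves both members: right-hand side less left-hand side, taken between the separate, relaxed molecules of the two sides; the level B3LYP-D3(BJ)/def2-SVP and the gas phase are common to the four reaction energies; the conditions behind a free energy are an ideal gas at 1 atm for each molecule, and 298.15 K; two product molecules have more free motion than the one reactant had, and only the free energy counts that gain of entropy. The reaction energies in electronic energy are -7.3 kcal/mol (the 2-pyridyl member) and -4.8 kcal/mol (the tert-butyl member); the 2-pyridyl member's reaction energy is the lower of the two, by 2.5 kcal/mol. In free energy, -20.8 kcal/mol is computed as the reaction energy of the 2-pyridyl member, -18.2 kcal/mol as that of the tert-butyl member; the difference comes to 2.6 kcal/mol, and the lower value belongs to the 2-pyridyl member. Subtracting the 2-pyridyl member's reaction energy from the tert-butyl member's gives the energy of a formal exchange: the tert-butyl member's reaction forwards, the 2-pyridyl member's backwards. The step from electronic energy to free energy changes the reaction energy of the 2-pyridyl member by -13.5 kcal/mol and that of the tert-butyl member by -13.4 kcal/mol; that takes the difference from +2.5 kcal/mol to +2.6 kcal/mol: a change of 0.1 kcal/mol. For this class the count runs over 104 pairs, which draw on 88 reactions: one reaction energy shifts by 13.4 kcal/mol and a pair's difference by 0.4 kcal/mol (median sizes); in eight pairs out of ten the difference changes by 0.7 kcal/mol at most; for the 73 pairs that can be ranked in electronic energy, the ranking in free energy is the same in 70, reversed in none and too close to call in 3; this pair is part of that count. Looking ahead to the next pair of this class, take the difference as it stands in electronic energy and use that value in free energy: eight pairs out of ten stay within 0.7 kcal/mol; the ranking is kept in 70 of 73 ranked pairs; for a single reaction energy the median shift is 13.4 kcal/mol, two times the difference's 0.4 kcal/mol or more; what is measured is the change of the kind of energy, not the error of the harmonic treatment. For this pair the rule is off by 0.1 kcal/mol, a miss within the 0.7 kcal/mol that covers eight pairs in ten; in electronic energy as in free energy, the lower reaction energy belongs to the 2-pyridyl member.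

How often such an estimate holds was counted on some computed cases of the class; for further cases it may hold less often.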